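Student: How close can somebody get to the barrier and the transition-state geometry of this addition with nothing but the drawn structures?

Let us begin with what the forecaster could see, and what not. It had the two reactants and the product as drawn, the list of bonds that change, the method and the medium. It had no energy, no length and no bond order of the calculation. The reaction is `NC(O)[CH3:7].O=[C:4]=[CH2:6]>>NC(O)[CH2:7][C:4](=O)[CH3:6]`, and partner A is `[CH3:7]C(N)O`, which bears C7 and H7, and partner B is `[CH2:6]=[C:4]=O`, which bears C4 and C6. Reading the structures alone: C7 is a methyl carbon, joined to a carbon that carries an amino group and a hydroxyl group. C4 is the middle carbon of partner B, doubly bonded to oxygen on one side and to the methylene carbon C6 on the other. In the product C7-C4 is a new bond, C7-H7 is lost, and C6-H7 is a new bond, so that C6 ends as a methyl group next to a ketone. The four atoms C7, H7, C6 and C4 have to come close to each other for this.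

Now the reasoning. The forecaster pictured a single four-centre arrangement of these atoms, in which the hydrogen would have to bridge two carbons while the carbon-carbon bond is made. It reasoned that such a transfer should be geometrically awkward and that the orbital overlap should be poor. The forecaster judged that the amino and hydroxyl groups, being one atom removed from C7, would do next to nothing to polarise the bond to H7. It thought that C4 should be open to attack by carbon, but that C6 would be a poor acceptor for a hydrogen. With no assistance from acid or base and no conjugation, the forecaster expected a barrier of the size it associated with forbidden-type additions of a single bond. On the geometry, the forecaster argued that the reaction should release much energy, yet that the geometric constraints would keep the transition state from lying near the reactants. It expected the hydrogen to sit roughly midway between C7 and C6, with the breaking bond stretched slightly less than the forming one is long.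

On to the calculation, geometry first. The reacting atoms form a ring of four atoms at the saddle point. The bond that gives up the hydrogen starts with C7-H7 at 1.10 Å at the reactant end of the path, and the optimised saddle point has C7-H7 at 1.43 Å at the transition state. The forecast of 1.40 Å for C7-H7 came out 0.03 Å too short, which counts as a hit. On the receiving side, the same structure has C6-H7 at 1.60 Å, against C6-H7 at 1.10 Å at the product end of the path. For this distance, the blind forecast of 1.45 Å for C6-H7 at the transition state came out 0.15 Å too short, which counts as a hit. The carbon-carbon contact is found as C7-C4 at 1.84 Å.

How far has each bond come? A word on terms: by bond order is meant the Wiberg bond order in the IAO basis, by charge the IAO charge, at B3LYP-D3(BJ)/def2-SVP. On that footing, C7-H7 has made 70% of its change in bond order at the transition state, and C7-C4 has made 56% of its change in bond order. For the bond to the methylene carbon, C6-H7 has made 28% of its change in bond order. Over the set, on average the three forming and breaking bonds stand at 51% of their change in bond order. As to where the saddle point lies on the path, the blind forecast that the transition state would be central holds: the transition state is central.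

That leaves the height of the climb. The convention: what follows is electronic energy at ωB97M-V/def2-TZVP on geometries from B3LYP-D3(BJ)/def2-SVP in the gas phase wherever nothing else is named, with each barrier counted from the separated molecules. A split of the energy is available at the level of the geometry: the 41.8 kcal/mol of electronic energy to distort partner A, the 27.6 kcal/mol of electronic energy to distort partner B and the electronic interaction energy of -9.3 kcal/mol between them add up to the barrier of 60.1 kcal/mol in electronic energy above the separated molecules at B3LYP-D3(BJ)/def2-SVP in the gas phase. With the larger basis the calculation arrives at a barrier in electronic energy above the separated molecules at ωB97M-V/def2-TZVP//B3LYP-D3(BJ)/def2-SVP in the gas phase that comes to 63.7 kcal/mol. Set against this value, the blind forecast of 60.0 kcal/mol for the barrier in electronic energy above the separated molecules at ωB97M-V/def2-TZVP//B3LYP-D3(BJ)/def2-SVP in the gas phase came out 3.7 kcal/mol too low.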